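The (methoxycarbonyl)methyl member: `C[CH2:6][OH:1].COC(=O)C[C@H](C)[CH:9]=[O:3]>>C[CH:6]=[O:1].COC(=O)C[C@H](C)[CH2:9][OH:3]`. The chloro member: `C[CH2:6][OH:1].C[C@@H](Cl)[CH:9]=[O:3]>>C[CH:6]=[O:1].C[C@@H](Cl)[CH2:9][OH:3]`. The two reactions shown share their class: either one, taken from left to right as drawn, is an uncatalysed transfer of two hydrogens from an alcohol to a carbonyl group.

The single change between the two structures is one group: the (methoxycarbonyl)methyl member carries a (methoxycarbonyl)methyl group where the chloro member carries a chlorine atom. On the left-hand side of each member stand ethanol and an aldehyde; on the right-hand side stand acetaldehyde and the primary alcohol with the carbon skeleton of that aldehyde. In both members, the right-hand side has two bonds that the left-hand side lacks: H6-C9, which places H6 on the carbonyl carbon C9, and H1-O3, which places H1 on the carbonyl oxygen O3. Two bonds of ethanol are gone: H6-C6 and O1-H1. C9-O3 drops to a single bond, and C6-O1 rises to a double bond. On each side, the changed group stands on the carbon bonded to C9, next to an atom whose bonds change and on none of those atoms itself. That carbon belongs to the aldehyde on the left-hand side and to the alcohol on the right-hand side. In the (methoxycarbonyl)methyl member, the methylene carbon of the group is attached there, with the ester carbonyl one atom beyond it; in the chloro member, the chlorine atom is attached directly.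

The same structures, optimised at B3LYP-D3(BJ)/def2-SVP, are used for both kinds of energy, and the harmonic frequencies come from that level; both reaction energies are defined alike: the difference between the separate, relaxed molecules of the two sides, with the left-hand side subtracted; what is compared throughout is the reaction energy at B3LYP-D3(BJ)/def2-SVP in the gas phase; two reaction energies within 1.0 kcal/mol of each other are too close to call; otherwise the more negative one is named as the lower; in the zero-point-corrected energy each molecule's electronic energy is raised by the zero-point energy of its harmonic vibrations. The (methoxycarbonyl)methyl member has a reaction energy of -3.4 kcal/mol in electronic energy, the chloro member one of -4.9 kcal/mol; the two differ by 1.5 kcal/mol, with the chloro member the lower. In the zero-point-corrected energy, -2.8 kcal/mol is computed as the reaction energy of the (methoxycarbonyl)methyl member, -4.9 kcal/mol as that of the chloro member; the two differ by 2.1 kcal/mol, with the chloro member the lower. The difference, the chloro member's reaction energy less the (methoxycarbonyl)methyl member's, is itself a reaction energy: that of a formal exchange, the chloro member's reaction run forwards and the (methoxycarbonyl)methyl member's run backwards. From electronic energy to the zero-point-corrected energy, +0.6 kcal/mol is the shift of the (methoxycarbonyl)methyl member's reaction energy and 0.0 kcal/mol that of the chloro member's: the difference goes from -1.5 kcal/mol to -2.1 kcal/mol, a change of 0.6 kcal/mol. From 215 reactions of this class 242 pairs were formed and counted: the median sizes are 0.3 kcal/mol for the shift of a reaction energy and 0.2 kcal/mol for the change of a difference; in eight pairs out of ten the change stays at 0.4 kcal/mol or less; ranking is possible in electronic energy for 153 pairs: in the zero-point-corrected energy the ranking comes out the same in 145, opposite in none, too close to call in 8; that count includes this pair. On a further pair from this class, the difference in the zero-point-corrected energy can be put equal to the one in electronic energy, a rule that is off by 0.4 kcal/mol or less eight times out of ten; the lower member stays the lower in 145 of 153 pairs that can be ranked; single reaction energies are shifted more, but less than twice as much: 0.3 kcal/mol against 0.2 kcal/mol in the median; the counts compare one setting with the other and give no verdict on the harmonic treatment. Held against that rule, this pair's difference changes by 0.6 kcal/mol, outside the rule's 0.4 kcal/mol; and the chloro member keeps the lower reaction energy from electronic energy to the zero-point-corrected energy.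

How often such an estimate holds was counted on some computed cases of the class; for further cases it may hold less often.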